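The question is which bonds change in the step `O=[C:8]=[CH:3]Br.FC(F)C[CH:1]=[O:9]>>O=[C:8]1[C@H:3](Br)[C@H:1](CC(F)F)[O:9]1` and how high its barrier is.

Two bonds have to be made, C3-C1 and C8-O9, and no bond breaks outright. C3-C8 drops to a single bond, and C1-O9 drops to a single bond. To see how these four changes connect, read the partners atom by atom. In `O=[C:8]=[CH:3]Br`, a ketene, C8 stands between two double bonds: one runs to the unlabelled oxygen and the other to C3. C3 carries the bromine and one hydrogen. In `[O:9]=[CH:1]CC(F)F`, an aldehyde, C1 is double-bonded to O9 and carries one hydrogen and a methylene group, which in turn is joined to a carbon bearing two fluorines and a hydrogen. Each partner offers one double bond to the step: C3-C8 in the ketene and C1-O9 in the aldehyde. Pairing their ends as C3 to C1 and C8 to O9 joins the four labelled atoms in a closed chain.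

Reading around `O=[C:8]1[O:9][C@@H:1](CC(F)F)[C@H:3]1Br`, the ring has four members: C8, C3, C1 and O9, with O9 bonded back to C8. This ring is a beta-lactone: C8 is the carbonyl carbon, still double-bonded to the unlabelled oxygen, and O9 is the ring oxygen of the ester. C3 now carries bromine and hydrogen beside its two ring bonds, and C1 carries hydrogen and the difluoroethyl chain beside its two ring bonds. Both are stereocentres as drawn. The bonds to bromine and to the fluorines stand on both sides of the arrow, no atom leaves, and no structure carries a formal charge. Two molecules become one, and all that remains to ask is the height of the barrier on the way there.

Energies are electronic, at B3LYP-D3(BJ)/def2-SVP; the barrier is counted from the complex of the two partners; each number in a solvent rests on single points at the gas-phase geometries and is set against the gas phase; 0.5 kcal/mol or less counts as about the same. The calculation gives a barrier of 20.0 kcal/mol in the gas phase for this step. For acetonitrile, the conductor-like model lowers the barrier by 0.9 kcal/mol; SMD lowers it by 1.6 kcal/mol. For toluene, the conductor-like model lowers the barrier by 0.4 kcal/mol; SMD lowers it by 0.9 kcal/mol: the first counts as about the same as in the gas phase. In the conductor-like model the barrier comes out about the same in acetonitrile and in toluene: 0.5 kcal/mol apart. By charge is meant the IAO charge. The labelled atoms are, as drawn, C3 and C8 of the ketene and C1 and O9 of the aldehyde, where C3-C1 and C8-O9 form and C3-C8 and C1-O9 drop to single bonds. At the transition state the labelled atoms bear about as much charge, signs aside, as at the reactant end of the path. Of every 100 steps computed alike whose labelled atoms bear about as much charge, signs aside, at the transition state, acetonitrile in the conductor-like model lowers the barrier in 51, leaves it about the same in 33 and raises it in 16: this step is one of the 51 with the lower barrier; in SMD acetonitrile lowers this step's barrier.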